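Bonds to make in `[N-:5]=[N+:9]=[O:3].C[C:6]#[C:8]c1ccco1>>C[c:6]1[n:5][n:9][o:3][c:8]1-c1ccco1`: O3-C8 and N5-C6; none has to break outright, and O3-N9 drops to a single bond and C6-C8 to a double bond. As drawn, from left to right, this step is a 1,3-dipolar cycloaddition of nitrous oxide to an alkyne. Note to self on the pieces: nitrous oxide, `[N-:5]=[N+:9]=[O:3]`, is a chain of three atoms with N9 in the middle, double-bonded to both ends as drawn. N9 carries the formal plus charge, N5 the formal minus charge, and O3 has no formal charge. The alkyne, `C[C:6]#[C:8]c1ccco1`, has the triple bond C8-C6. C6 carries a methyl group, and C8 carries a furan ring, attached through the ring carbon next to the ring oxygen. The oxygen end of the chain goes to the furan-bearing carbon, the nitrogen end to the methyl-bearing one. What's new in the product, `C[c:6]1[n:5][n:9][o:3][c:8]1-c1ccco1`, is a five-membered ring made of the three chain atoms and the two alkyne carbons, with no formal charges left: C6 now bears the methyl group and N5, C8 the furan ring and O3. Both barriers count from the separated molecules, at B3LYP-D3(BJ)/def2-SVP in the gas phase, with geometries and harmonic frequencies of that level; in this class two molecules meet at the saddle point. Zero-point energy is what a molecule's vibrations keep at absolute zero; a barrier takes in its change from starting point to saddle point. The electronic barrier of this step, 24.7 kcal/mol, becomes 25.2 kcal/mol with zero-point energy: the correction amounts to +0.5 kcal/mol. +0.6 kcal/mol is the median correction over 119 of the class's steps, and +0.5 kcal/mol to +0.7 kcal/mol holds four in five of them; the step told here lies at the lower end of that range. Once 0.6 kcal/mol was added, the electronic barrier came within the margin, 0.1 kcal/mol, of the barrier with zero-point energy in at least four of five counted steps; estimate a further step likewise. Checked on this step itself: 25.3 kcal/mol from the rule, 25.2 kcal/mol from the calculation, a distance of 0.1 kcal/mol, inside the margin.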